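Start with what the drawing shows. The reactant `O=[CH:4]c1no[cH:2][cH:7]1` is a five-membered ring holding an oxygen and a nitrogen side by side, with a formyl group on the ring carbon next to nitrogen. C4 is the formyl carbon and carries H4 and the carbonyl oxygen. C2 is the ring carbon bonded to the ring oxygen, and C7 is the ring carbon between C2 and the carbon that bears the formyl group. In the product `[O+]#[C:4]C1=[CH:7][CH2:2]O[N-]1` the hydrogen has moved. C4-H4 breaks and C2-H4 forms. As drawn, C4 ends up triply bonded to a positively charged oxygen, the ring nitrogen carries a negative charge, and C2 now holds two hydrogens. The reacting atoms close a ring of five at the transition state: H4, C4, the ring carbon bearing it, C7 and C2.

What would one expect from these drawings alone? The forecaster reasoned that H4 has to cross a span of several atoms to get from C4 to C2. It reasoned that H4 would have to be pulled off C4 before it could reach C2. The forecaster thought that both changes would pass through a single saddle point with no stop between them. The forecaster argued that the product, with its separated charges and its broken ring conjugation, should lie very high in energy, so it expected a late transition state. The forecaster concluded that the long reach, the ring's lost conjugation and the charge separation should make the barrier very high.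

Now follow the hydrogen along the path. Two conventions are needed: bond orders are Wiberg bond orders in the IAO basis, and barriers are counted from the minimum at the reactant end of the path; unless something else is named they are given in electronic energy, in the gas phase, at B3LYP-D3(BJ)/def2-SVP.

The place to look at the start of the stretch is H4 itself, and how it stands toward its two carbons. The calculation finds that 2% into the stretch of the path in which the bonds change, the electronic energy at B3LYP-D3(BJ)/def2-SVP in the gas phase stands at 93.6 kcal/mol above the minimum at the reactant end of the path; C2-H4 is 2.12 Å long (bond order 0.03), C4-H4 is 1.23 Å long (0.83).

Next, where is the top of the path? According to the calculation, the transition state comes at 55% of the stretch of the path in which the bonds change. On the position of the saddle point: the blind forecast that the transition state would be late does not hold: judged by how far the bond changes have come, the transition state is central.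

Beyond the top, the thing to watch is again the pair of distances from H4 to C4 and to C2. In the calculation, 75% into the stretch of the path in which the bonds change, the electronic energy at B3LYP-D3(BJ)/def2-SVP in the gas phase stands at 126.0 kcal/mol above the minimum at the reactant end of the path; C2-H4 is 1.35 Å long (bond order 0.74), C4-H4 is 2.06 Å long (0.15).

Do the two bonds to H4 change one by one? For the old bond the calculation gives that C4-H4 is half changed at 47% of the stretch of the path in which the bonds change, and for the new one that C2-H4 is half changed at 54% of that stretch. On the sequence: the blind forecast that C4-H4 would change before C2-H4 along the path has the numbers leaning for it: they put C4-H4 ahead, though not by enough on every measure for a firm call. On the shape of the path: the forecast that the path would run in one stage holds: along the path the bonds change in one stage.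

That leaves the height of the climb. The calculation gives a barrier of 133.8 kcal/mol in electronic energy above the minimum at the reactant end of the path at B3LYP-D3(BJ)/def2-SVP in the gas phase. Energies recomputed on the same geometries give a barrier of 137.1 kcal/mol in electronic energy above the minimum at the reactant end of the path at ωB97M-V/def2-TZVP//B3LYP-D3(BJ)/def2-SVP in the gas phase. On the height: the blind forecast of 85.0 kcal/mol for the barrier in electronic energy above the minimum at the reactant end of the path at B3LYP-D3(BJ)/def2-SVP in the gas phase came out 48.8 kcal/mol too low.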